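Notes to self on what "the barrier" means, using one cycloaddition as the case.

Start with the drawing. The diene `[CH2:4]=[CH:9][C:5](=[CH2:2])C(F)(F)F` carries a trifluoromethyl group on C5, an inner carbon; its ends C2 and C4 are plain methylene carbons, and C9 bears only a hydrogen. The alkene `C/[CH:6]=[CH:3]/[N+](=O)[O-]` has the nitro group on C3 and a methyl group on C6. With labels the whole thing is `FC(F)(F)[C:5]([CH:9]=[CH2:4])=[CH2:2].C/[CH:6]=[CH:3]/[N+](=O)[O-]>>C[C@H:6]1[CH2:2][C:5](C(F)(F)F)=[CH:9][CH2:4][C@@H:3]1[N+](=O)[O-]`. Two bonds form, C4-C3 and C2-C6. C9-C5 rises to a double bond. C4-C9, C5-C2 and C3-C6 each drop to a single bond. At the transition state the reacting atoms form a ring of six atoms, and this saddle point is the exo one. The product `C[C@H]1CC(C(F)(F)F)=CC[C@@H]1[N+](=O)[O-]` keeps methyl and nitro on neighbouring ring carbons.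

Questions to carry along: how high is the saddle point, and how does the answer depend on the kind of energy quoted and on the starting point of the count?

Convention for these notes: the level is ωB97M-V/def2-TZVP//B3LYP-D3(BJ)/def2-SVP in the gas phase and the energies are given in electronic energy, unless something else is named; a barrier is counted from the separated molecules. On that footing the calculation gives a 16.0 kcal/mol barrier in electronic energy above the separated molecules at ωB97M-V/def2-TZVP//B3LYP-D3(BJ)/def2-SVP in the gas phase.

Now walk through the kinds of energy, same saddle point throughout. The next kind yields an 18.0 kcal/mol barrier in electronic energy with zero-point energy above the separated molecules at ωB97M-V/def2-TZVP//B3LYP-D3(BJ)/def2-SVP in the gas phase. Thermal terms turn this into a 17.1 kcal/mol barrier in enthalpy above the separated molecules at ωB97M-V/def2-TZVP//B3LYP-D3(BJ)/def2-SVP in the gas phase. The step after that is a 31.5 kcal/mol barrier in free energy (harmonic, 1 atm) above the separated molecules at ωB97M-V/def2-TZVP//B3LYP-D3(BJ)/def2-SVP in the gas phase. How does the handling of the low modes show up? With the other treatment I get a 32.3 kcal/mol barrier in free energy (low modes after Grimme, 1 atm) above the separated molecules at ωB97M-V/def2-TZVP//B3LYP-D3(BJ)/def2-SVP in the gas phase. Then the standard state. The standard state of a free energy for dissolved species is a fixed reference concentration of one mole per litre for every species, in place of the reference pressure used for a gas. With that reference the computed value is a 30.4 kcal/mol barrier in free energy (low modes after Grimme, 1 M) above the separated molecules at ωB97M-V/def2-TZVP//B3LYP-D3(BJ)/def2-SVP in the gas phase.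

Last, from where do I count? There is a second starting point for the same saddle point. Counting from it leaves a 20.7 kcal/mol barrier in electronic energy above the complex of the two partners at ωB97M-V/def2-TZVP//B3LYP-D3(BJ)/def2-SVP in the gas phase. With the Grimme treatment and the concentration reference, the same zero has a 24.2 kcal/mol barrier in free energy (low modes after Grimme, 1 M) above the complex of the two partners at ωB97M-V/def2-TZVP//B3LYP-D3(BJ)/def2-SVP in the gas phase.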